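A: The forecaster could see the structures, the bonds that change, the level and the medium. It could see no number of the calculation.

B: Which structures?

A: The substrate and the methyl radical stand on the left, with the product on the right: `Clc1cc2c(cc1C#N)S(=O)(=O)N=C(S2)NN[c:9]1c(cn[cH:7][cH:8]1)S(=O)(N)=O.[CH3:4]>>O=S1(N=C(Sc2c1cc(C#N)c(c2)Cl)NN[C:9]1=C(C=N[CH:7][C@H:8]1[CH3:4])S(N)(=O)=O)=O`.

B: What class of step is that?

A: As drawn, the step is an addition of a small carbon radical to a carbon of a six-membered aromatic ring.

B: Where does the methyl carbon go?

A: The methyl carbon is C4, and C8-C4 forms. C8 bears one hydrogen and sits between C7 and C9 in a six-membered ring with one ring nitrogen. C9 carries a nitrogen of the hydrazine link. In the product, C8 bears both the methyl group and its hydrogen, and the radical is drawn on C7.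

B: How did the forecaster approach the barrier?

A: The forecaster reasoned that the small methyl radical would be mildly nucleophilic. It reasoned that the radical must sacrifice the aromatic character of the ring, and that this would cost an electronic barrier. The forecaster thought the ring nitrogen and the sulfonamide group should help slightly. It judged that C8 would get less polar assistance from the ring nitrogen as a beta position. The forecaster argued that the nitrogen on C9 would donate into the ring, and that it would stabilise spin on C9. It concluded that these effects would largely cancel.

B: And the cost of making one molecule out of two?

A: The forecaster reasoned that joining two fragments would lose translational and rotational entropy, and that this loss would add to the electronic barrier.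

B: What about the forming bond?

A: The forecaster reasoned that the step would release energy, though not strongly, and that the transition state would be early. It pictured C8-C4 as a long bond there.

B: Which numbers answer all that?

A: The zero is the separate molecules, with gas-phase free energy (low modes treated after Grimme, at 298 K and 1 atm). Behind both geometries and energies stands a neural network potential named OrbMol v2.

B: What is the barrier?

A: The addition comes with an 18.0 kcal/mol barrier. The blind guess of 16.0 kcal/mol for the barrier lay 2.0 kcal/mol too low. The path was followed from a single initial conformer.

B: And the balance between the two sides?

A: The step shows a -6.1 kcal/mol reaction energy, between the isolated, relaxed molecules of both sides.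

B: What do the two ring bonds at C8 look like?

A: The ring offers C8-C7 at 1.38 Å at the path's reactant end beside C9-C8 at 1.39 Å in the path's first minimum. The second pair is C8-C7 at 1.40 Å in the transition structure and C9-C8 at 1.41 Å in the transition state. The third pair is C8-C7 at 1.50 Å at the path's product end and C9-C8 at 1.50 Å at the path's end.

B: And the methyl carbon in the product?

A: The calculation finds a C8-C4 distance of 1.54 Å at the end of the path.

B: What about the saddle point itself?

A: The optimised structure has a C8-C4 distance of 2.20 Å at the saddle point. The guess of 2.30 Å for C8-C4 lay 0.10 Å too long. The potential mimics ωB97M-V/def2-TZVPD. The energy of the separated reactants was raised by four tenths of a kcal/mol, a shift fitted to DFT on related steps.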